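Student: Which bonds change in this step, and how far does its barrier depend on the calculation behind it?

Tutor: The bonds to be made and broken are those of `C[N:6]([NH2:5])[CH2:7][CH:2]=O>>C[N:6]=[CH2:7].O=[CH:2][NH2:5]`: N5-C2 has to be made, while C7-C2 and N6-N5 have to be broken. Its class: steps of two public data sets, computed anew, in which bonds between the same elements form, break and change their order in the same pattern.

Let us take the reactant slowly, since everything happens along one chain of atoms. It is a hydrazine: N6 and N5 are two nitrogens joined by a single bond. N6 carries three groups, namely a methyl group, the amino nitrogen N5 and the methylene carbon C7. N5 carries two hydrogens and has no other heavy neighbour than N6. C7 carries two hydrogens and links N6 to C2. C2 is an aldehyde carbon, with one hydrogen, a double bond to oxygen and a single bond to C7. The chain therefore runs N5, N6, C7, C2, with the amino group at one end and the aldehyde group at the other, and the drawn reactant holds no ring.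

One molecule gives two in this step. At the saddle point, the reacting atoms N5, C2, C7 and N6 form a ring of four atoms. As drawn, no hydrogen changes its atom, the methyl group stays on N6, and the carbon-oxygen double bond stays on C2.

In the products, C7-N6 rises to a double bond, which gives the imine `[CH2:7]=[N:6]C`, whose N6 bears the methyl group and whose C7 bears two hydrogens. N5-C2 is the new bond of formamide, `[NH2:5][CH:2]=O`, whose C2 now bears the amino group beside its hydrogen and its oxygen.

The geometries come from B3LYP-D3(BJ)/def2-SVP; the barriers, electronic energies in the gas phase, count from the minimum at the reactant end of the path. The barrier of this step: 63.9 kcal/mol at M06-2X/def2-TZVP; 62.5 kcal/mol at ωB97M-V/def2-TZVP; the move, -1.4 kcal/mol. Over 48 steps of the class, computed alike, that change has a median of -1.0 kcal/mol; its middle eight tenths run from -1.9 kcal/mol to 0.0 kcal/mol: this step lies inside that span. Add the class's median to a barrier at M06-2X/def2-TZVP: in eight of ten or more of these steps the sum lay within 1.0 kcal/mol of the barrier at ωB97M-V/def2-TZVP; on a next step of the class allow for as much. On this step itself 63.9 kcal/mol with the median added gives 62.9 kcal/mol, 0.4 kcal/mol from the 62.5 kcal/mol at ωB97M-V/def2-TZVP: within that allowance; with nothing added the two barriers lie 1.4 kcal/mol apart; this step is one of the 48 steps counted.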